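Let us put the step on the board: `[N-:9]=[N+:7]=[O:4].CC(=O)c1ccc([C:3]#[CH:2])cc1>>CC(=O)c1ccc(-[c:3]2[o:4][n:7][n:9][cH:2]2)cc1`. Start with the alkyne. C3 carries the benzene ring, which has an acetyl group at the para position, and C2 carries a hydrogen. On the other partner, O4 and N9 are the two ends of a chain of three atoms, with N7 in the middle. N7 bears the positive formal charge and N9 the negative one. The new bonds are O4-C3 and N9-C2, and the product carries a five-membered ring. As drawn, from left to right, this step is a 1,3-dipolar cycloaddition of nitrous oxide to an alkyne.

How high is the saddle point between these two ends? And when we say "the barrier", what kind of energy do we mean, and counted from where? We fix a convention: unless something else is named, barriers are counted from the separated molecules and given in electronic energy, in the gas phase, at ωB97M-V/def2-TZVP//B3LYP-D3(BJ)/def2-SVP. On that count the calculation gives the step a 29.1 kcal/mol barrier at ωB97M-V/def2-TZVP//B3LYP-D3(BJ)/def2-SVP in the gas phase, in electronic energy, above the separated molecules.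

Now we walk along the kinds of energy. Zero-point energy comes in with a 29.5 kcal/mol barrier at ωB97M-V/def2-TZVP//B3LYP-D3(BJ)/def2-SVP in the gas phase, in electronic energy with zero-point energy, above the separated molecules. Enthalpy is the next stop, with a 29.0 kcal/mol barrier at ωB97M-V/def2-TZVP//B3LYP-D3(BJ)/def2-SVP in the gas phase, in enthalpy, above the separated molecules. Free energy, with every vibration harmonic, brings a 39.8 kcal/mol barrier at ωB97M-V/def2-TZVP//B3LYP-D3(BJ)/def2-SVP in the gas phase, in free energy (harmonic, 1 atm), above the separated molecules.

The treatment of low modes after Grimme gives each vibration an entropy between that of a harmonic oscillator and that of a free rotor, closer to the rotor the softer the vibration, while zero-point energy and enthalpy stay harmonic. With that treatment we write a 40.6 kcal/mol barrier at ωB97M-V/def2-TZVP//B3LYP-D3(BJ)/def2-SVP in the gas phase, in free energy (low modes after Grimme, 1 atm), above the separated molecules. The standard state is the last thing on our line, and the harmonic treatment now stands at a 37.9 kcal/mol barrier at ωB97M-V/def2-TZVP//B3LYP-D3(BJ)/def2-SVP in the gas phase, in free energy (harmonic, 1 M), above the separated molecules. Low modes after Grimme, on that same standard state, give a 38.7 kcal/mol barrier at ωB97M-V/def2-TZVP//B3LYP-D3(BJ)/def2-SVP in the gas phase, in free energy (low modes after Grimme, 1 M), above the separated molecules.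

So far every count has started from the separated molecules. What happens if we start from the complex of the two partners instead? Counted from there, the calculation has a 31.5 kcal/mol barrier at ωB97M-V/def2-TZVP//B3LYP-D3(BJ)/def2-SVP in the gas phase, in electronic energy, above the complex of the two partners. The free energy from that same zero comes to a 33.6 kcal/mol barrier at ωB97M-V/def2-TZVP//B3LYP-D3(BJ)/def2-SVP in the gas phase, in free energy (low modes after Grimme, 1 atm), above the complex of the two partners. How far apart do the two zeros lie? Counted from the complex of the two partners the barrier in electronic energy at B3LYP-D3(BJ)/def2-SVP in the gas phase is 3.9 kcal/mol higher than counted from the separated molecules. One caution: in a basis of this size each partner borrows the other's basis functions once the two are close, which lowers the complex and the transition state by a few kcal/mol against the separated molecules (basis-set superposition).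

Where does the step lead? The path shows a -41.7 kcal/mol reaction energy at B3LYP-D3(BJ)/def2-SVP in the gas phase, in electronic energy, between the minima at the two ends of the path. It also shows a -43.5 kcal/mol reaction energy at ωB97M-V/def2-TZVP//B3LYP-D3(BJ)/def2-SVP in the gas phase, in electronic energy, between the minima at the two ends of the path.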